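`[CH2:5]=[O+:6][O-:1].CC(=O)[C:8](C)=[CH2:9]`

Start at C8. In the two alkenes, `CC(=O)[C:8](C)=[CH2:9]` and `CN(C)C(=O)[C:8](C)=[CH2:9]`, C8 carries a methyl group and a carbonyl group, and its neighbour C9 is a bare methylene end. The partner is the same in both: `[CH2:5]=[O+:6][O-:1]`, with O1 and C5 at its two ends and O6 between them, O6 drawn with the formal plus and O1 with the formal minus. The acetyl member goes `[CH2:5]=[O+:6][O-:1].CC(=O)[C:8](C)=[CH2:9]>>CC(=O)[C@@:8]1(C)[O:1][O:6][CH2:5][CH2:9]1`, and the dimethylcarbamoyl member goes `[CH2:5]=[O+:6][O-:1].CN(C)C(=O)[C:8](C)=[CH2:9]>>CN(C)C(=O)[C@:8]1(C)[O:1][O:6][CH2:5][CH2:9]1`. Two bonds form, C5-C9 and O1-C8, closing a ring through O6. C5-O6 drops to a single bond, and C9-C8 drops to a single bond.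

One change only: the group on C8. In the acetyl member the carbonyl carbon bears a methyl; in the dimethylcarbamoyl member it bears a nitrogen with two methyls. The varied group sits directly on C8, an atom that gains a bond, and the nitrogen stands one atom out from C8, on the carbonyl carbon.

The forecaster reasoned that the alkene's ability to accept electron density would control the reaction. It reasoned that a ketone carbonyl should be a stronger acceptor than an amide carbonyl. The nitrogen lone pair would feed the amide carbonyl and weaken its pull on the alkene. The forecaster expected the acetyl member to have the lower barrier, and it guessed a size for the gap.

Energies are given in electronic energy at ωB97M-V/def2-TZVP//B3LYP-D3(BJ)/def2-SVP in the gas phase, unless something else is named, and a barrier is counted from the separated molecules. The blind forecast that the acetyl member would have the lower barrier holds: the barrier in electronic energy above the separated molecules at ωB97M-V/def2-TZVP//B3LYP-D3(BJ)/def2-SVP in the gas phase for the dimethylcarbamoyl member, -3.1 kcal/mol, is higher than that for the acetyl member, -7.5 kcal/mol. On the size of the gap, the blind forecast of 2.5 kcal/mol for the gap by which the acetyl member would lie below the other, both barriers taken in electronic energy above the separated molecules at ωB97M-V/def2-TZVP//B3LYP-D3(BJ)/def2-SVP in the gas phase, came out 1.9 kcal/mol too small, which counts as a hit. In the calculation, the barrier in electronic energy above the separated molecules at ωB97M-V/def2-TZVP//B3LYP-D3(BJ)/def2-SVP in the gas phase of the dimethylcarbamoyl member lies 4.4 kcal/mol above that of the acetyl member.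

Now the two transition states, one bond at a time. The varied group stands on C8. The bond to ask about next is O1-C8. By bond order is meant the Wiberg bond order in the IAO basis, at B3LYP-D3(BJ)/def2-SVP. For this bond, the share of its change in bond order that O1-C8 has made at the transition state of the acetyl member, 1%, is smaller than that at the transition state of the dimethylcarbamoyl member, 13%. The other new bond joins C5 to the methylene end C9. There, the share of its change in bond order that C5-C9 has made at the transition state of the dimethylcarbamoyl member, 19%, is larger than that at the transition state of the acetyl member, 2%. The mean share of their change in bond order that the two forming bonds have made at the transition state of the dimethylcarbamoyl member, 16%, is larger than that at the transition state of the acetyl member, 2%. C5-C9 and O1-C8 are about equally far along at the transition state of the acetyl member. How evenly do the two new bonds move in the other member? The optimised structure has a synchronicity of 0.80 at the transition state of the dimethylcarbamoyl member.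

Where on the path do these points stand? The transition state is early in both members.

Next, where the step ends. The reaction energy in electronic energy between the separate, relaxed molecules of the two sides at ωB97M-V/def2-TZVP//B3LYP-D3(BJ)/def2-SVP in the gas phase for the acetyl member, -72.7 kcal/mol, and that for the dimethylcarbamoyl member, -72.4 kcal/mol, are about the same.

Back to the barriers once more. The barrier in electronic energy above the separated molecules at B3LYP-D3(BJ)/def2-SVP in the gas phase for the acetyl member, -9.0 kcal/mol, is lower than that for the dimethylcarbamoyl member, -5.8 kcal/mol.

Does the share that O1-C8 has made go along with the barrier here?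

In this pair the lower barrier in electronic energy above the separated molecules at ωB97M-V/def2-TZVP//B3LYP-D3(BJ)/def2-SVP in the gas phase goes with the smaller share of its change in bond order that O1-C8 has made at the transition state.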